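Start with the drawing on the board: `Clc1ccc([N:6]=[N+:4]=[N-:2])cc1.COC(=O)[C:7]#[N:9]>>COC(=O)[c:7]1[n:6](-c2ccc(Cl)cc2)[n:4][n:2][n:9]1`. Partner A is `[N-:2]=[N+:4]=[N:6]c1ccc(Cl)cc1`, which bears N2, N4 and N6, and partner B is `COC(=O)[C:7]#[N:9]`, which bears C7 and N9. On partner A, N6 carries the benzene ring with its chlorine, and the chain of three nitrogens ends at N2. On partner B, C7 carries the ester group and is triple-bonded to N9. As drawn, from left to right, this step is a 1,3-dipolar cycloaddition of an organic azide to a cyano group. Which bonds have to form? You can read them straight off the product: N6-C7 and N2-N9. Count the atoms of the new ring as drawn and you get five. That leaves you with some open questions. How many stages does the path take? How far have the new bonds come at the saddle point? Which partner hands over electrons, and how high is the climb?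

Take the path itself. The path runs in one stage. Now go to the saddle point, where the optimised structure has N6-C7 at 1.90 Å and N2-N9 at 2.09 Å at the transition state. In the finished ring you find N6-C7 measuring 1.36 Å at the product end of the path and N2-N9 measuring 1.35 Å. To say how far each bond has come, you need a scale: the bond orders are of Wiberg's kind, in the IAO basis and the charges are IAO charges, at B3LYP-D3(BJ)/def2-SVP. On that scale, the bond order of N6-C7 at the transition state, 0.42, and that of N2-N9, 0.37, are about the same. N6-C7 stands at 34% of its change in bond order at the transition state, and N2-N9 stands at 28% of its change in bond order. Where does that put the saddle point on the path? The transition state is early.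

Which partner gives electrons? Partner A has given up 0.10 e of charge at the transition state, and partner B has taken up 0.10 e of charge at the transition state. Look at the frontier orbitals as well: the gap from the HOMO of partner A to the LUMO of partner B at B3LYP-D3(BJ)/def2-SVP, 4.3 eV, is smaller than the gap from the HOMO of partner B to the LUMO of partner A at B3LYP-D3(BJ)/def2-SVP, 7.6 eV.

How high is the climb, then? For the energies, what follows is electronic energy at PBE0-D3(BJ)/def2-TZVP on geometries from B3LYP-D3(BJ)/def2-SVP in the gas phase, with each barrier counted from the separated molecules, wherever nothing else is named. The calculation gives a barrier that comes to 19.6 kcal/mol above the separated molecules, in electronic energy at PBE0-D3(BJ)/def2-TZVP//B3LYP-D3(BJ)/def2-SVP in the gas phase. What does it cost to bend each partner into shape? The 24.8 kcal/mol of electronic energy to distort partner A, the 8.6 kcal/mol of electronic energy to distort partner B and the electronic interaction energy of -15.9 kcal/mol between them add up to the barrier of 17.5 kcal/mol in electronic energy above the separated molecules at B3LYP-D3(BJ)/def2-SVP in the gas phase. And where does the step end? It ends with a reaction energy of -36.6 kcal/mol between the separate, relaxed molecules of the two sides, in electronic energy at PBE0-D3(BJ)/def2-TZVP//B3LYP-D3(BJ)/def2-SVP in the gas phase.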